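Take this step: `[CoH:5]<-1(<-[CH2:4]=[CH:3]1C[C@H](c1occc1)Nc1ccc(c(c1)Cl)Cl)(<-[C-]#[O+])(<-[P:1](c1ccccc1)(c1ccccc1)c1ccccc1)<-[C-:2]#[O+]>>[Co:5](<-[C-:2]#[O+])(<-[C-]#[O+])([C@@H:3]([CH3:4])C[C@H](c1occc1)Nc1cc(c(Cl)cc1)Cl)<-[P:1](c1ccccc1)(c1ccccc1)c1ccccc1`. C4-H5 forms, and Co5-H5 and Co5-C4 pass into an agostic contact. The step is a hydride shift from cobalt to the end carbon of a bound alkene. How do you read the drawing? Arrows mark ligand atoms that lend electrons to the metal, and arrows from neighbouring carbons stand together for one side-on hold. What sits on the metal? The ligands on Co5 at the start include triphenylphosphine and two carbon monoxide ligands. The side chain on C3 ends in a furan ring and a dichlorophenyl amine. Where does the moving hydrogen finish? It is not drawn, but at the end H5 and C4 are still held by Co5, an agostic contact. OrbMol v2 (a neural network potential) supplied both geometries and energies; OrbMol v2 imitates ωB97M-V/def2-TZVPD, and a small network trained at this level on like steps corrected geometries and energies alike. All three points were calculated as singlets.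

The forecaster was given the drawing, the kind of step, the method and a note on the starting form, but no number. The forecaster reasoned that the metal began saturated and that insertion left an electron-poor alkyl, so the new C4-H5 and Co5-C3 bonds only partly repaid what was lost. It judged the intrinsic barrier modest, as hydride migration on a first-row metal is usually easy, the spherical orbital of the hydrogen keeping its overlap during the move. Against that, it expected the climb to be pushed upward by the alkene turning into the plane of the metal-hydrogen bond, at a cost in back-donation, and by the electron-accepting carbonyls holding the hydride fairly tightly, though the phosphine offset them by enriching the metal. It also reasoned that placing the metal on the substituted carbon C3 crowded the large side chain against the bulky phosphine. For the product, the forecaster weighed a strong new carbon-hydrogen bond against an open site and a hindered secondary alkyl, and it expected a weak agostic contact or donation from the furan or the amine nitrogen to soften the cost, leaving the step roughly thermoneutral and slightly uphill. It pictured a tight saddle point with the hydrogen still mainly on the metal, the metal-hydrogen bond stretched only modestly and the new carbon-hydrogen contact still long.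

What did the calculation find? The measure is gas-phase electronic energy, from the starting minimum. The step takes a climb of 9.3 kcal/mol to the saddle point. One starting conformer stands behind the barrier. The forecast of 12.0 kcal/mol for the barrier ended up 2.7 kcal/mol too high. The step ends 1.8 kcal/mol above its start, leaving 7.5 kcal/mol for the reverse step. The forecast of 2.0 kcal/mol for end minus start came out 0.2 kcal/mol too high.

Now, what do the lengths tell you? At the saddle point C4-H5 is 1.63 Å, in the product form 1.17 Å. For C4-H5 at the saddle the forecast stood at 1.72 Å, 0.09 Å too long. Co5-H5 comes to 1.49 Å at the saddle point, against 1.47 Å in the reactant form and 1.73 Å in the product form. The guess of 1.56 Å for Co5-H5 in the transition state ended up 0.07 Å too long. Co5-C4 is 2.08 Å at the saddle, against 2.05 Å in the reactant form and 2.19 Å in the product form. C3-C4 is 1.41 Å at the transition state, against 1.40 Å in the reactant form and 1.50 Å in the product form. Co5-C3 is 2.05 Å in the transition structure and 1.97 Å in the product form. Co5-C2 stands at 1.77 Å in the transition state, against 1.80 Å in the reactant form and 1.76 Å in the product form. In the reactant form Co5-P1 is 2.18 Å, at the transition state 2.22 Å, in the product form 2.22 Å. The angle C3-Co5-H5 is 84° at the saddle point.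

How does the alkene lie? At the start the alkene lies across the line from Co5 to H5, and at the saddle point it is still partly turned. And the phosphine? On Co5, P1 starts beside H5, and at the end it still stands beside H5.

What limits do you keep in mind? The electronic energies contain no zero-point energy, while a hydrogen moves in this step. Forms with the ligands rearranged were not computed. No other reactive group of the molecule was examined. The drawing fixed which carbon ends on cobalt, and the calculation did not choose it.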